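`COC(=O)O[C:8]1=[C:4](C(F)(F)F)[CH2:1][N:2]=[N:6][CH2:3]1`

The six-membered ring holds two methylene carbons, C1 and C3, and each is bonded to one nitrogen of the double bond between N2 and N6. C4 stands next to C1 and carries the trifluoromethyl group. C8 stands next to C3 and carries a methoxycarbonyloxy group, bonded through its oxygen. C4 and C8 are joined by the ring's carbon-carbon double bond. As drawn, the step is `COC(=O)O[C:8]1=[C:4](C(F)(F)F)[CH2:1][N:2]=[N:6][CH2:3]1>>COC(=O)O[C:8]([C:4](C(F)(F)F)=[CH2:1])=[CH2:3].[N:2]#[N:6]`.

The step drawn here, read from left to right, is a retro-Diels-Alder loss of dinitrogen from a 3,6-dihydropyridazine to a diene.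

Which bonds change from left to right? C1-N2 and C3-N6 break. C1-C4 rises to a double bond, and so does C8-C3. C4-C8 drops to a single bond, and N6-N2 ends as the triple bond of dinitrogen.

Where were the structures of this step located? The saddle point and the minima on both sides were optimised at B3LYP-D3(BJ)/def2-SVP in gas phase, and every other level here is a single point on those structures. The level is B3LYP-D3(BJ)/def2-SVP in the gas phase and the energies are given in electronic energy, unless something else is named; a barrier is counted from the reactant at its lowest located minimum.

What does each single point do to the barrier of the optimised structures? For the first single point, going from B3LYP-D3(BJ)/def2-SVP to B3LYP/def2-SVP//B3LYP-D3(BJ)/def2-SVP, in electronic energy in the gas phase, moves the barrier, counted from the reactant at its lowest located minimum, by 0.1 kcal/mol, which counts as about the same. For the second, going from B3LYP-D3(BJ)/def2-SVP to M06-2X/6-31G(d)//B3LYP-D3(BJ)/def2-SVP, in electronic energy in the gas phase, raises the barrier, counted from the reactant at its lowest located minimum, by 2.3 kcal/mol. For the third, going from B3LYP-D3(BJ)/def2-SVP to PBE0-D3(BJ)/def2-TZVP//B3LYP-D3(BJ)/def2-SVP, in electronic energy in the gas phase, raises the barrier, counted from the reactant at its lowest located minimum, by 2.4 kcal/mol.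

How high is the barrier itself at each level? In the calculation, the barrier in electronic energy above the reactant at its lowest located minimum in the gas phase, always with the saddle point and the minima on both sides as optimised at B3LYP-D3(BJ)/def2-SVP, comes to 10.3 kcal/mol at B3LYP-D3(BJ)/def2-SVP, 10.4 kcal/mol at B3LYP/def2-SVP, 12.6 kcal/mol at M06-2X/6-31G(d) and 12.6 kcal/mol at PBE0-D3(BJ)/def2-TZVP.

What separates the two sides of the step, from the ring to the diene and dinitrogen? The optimised structures carry a -31.0 kcal/mol reaction energy in electronic energy between the separate, relaxed molecules of the two sides at B3LYP-D3(BJ)/def2-SVP in the gas phase. The first two single points carry a -34.8 kcal/mol reaction energy in electronic energy between the separate, relaxed molecules of the two sides at B3LYP/def2-SVP//B3LYP-D3(BJ)/def2-SVP in the gas phase and a -31.8 kcal/mol reaction energy in electronic energy between the separate, relaxed molecules of the two sides at M06-2X/6-31G(d)//B3LYP-D3(BJ)/def2-SVP in the gas phase. The remaining single point carries a -26.4 kcal/mol reaction energy in electronic energy between the separate, relaxed molecules of the two sides at PBE0-D3(BJ)/def2-TZVP//B3LYP-D3(BJ)/def2-SVP in the gas phase. Outside that comparison, ωB97M-V/def2-TZVP, which benchmarks usually find more accurate, gives this step a reaction energy of -35.5 kcal/mol on the same geometries.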